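`C[N+:8](C)([CH2:2][CH3:7])[CH-:9][c:6]1cccnc1`

Notes to self on this ylide step. On the left, N8 carries the positive charge and four carbon groups: two methyl groups, the ethyl group through C2, and C9. C9 carries the negative charge and one hydrogen, and it is joined through C6 to a pyridine ring. C2 is the ethyl carbon on N8; C7 is the methyl end next to it and holds H7. The step as drawn: `C[N+:8](C)([CH2:2][CH3:7])[CH-:9][c:6]1cccnc1>>[CH2:7]=[CH2:2].C[N:8](C)[CH2:9][c:6]1cccnc1`. Two bonds break, H7-C7 and C2-N8, and one forms, H7-C9. C7-C2 rises to a double bond, giving the small alkene, and N8 ends up as a neutral amine nitrogen with C9 as a plain methylene carbon on the ring. As drawn, from left to right, this step is an alpha',beta elimination of a free ammonium ylide over five centres, the ylide carbon taking the beta hydrogen, giving an alkene and a tertiary amine.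

The saddle point and the minima on both sides were optimised at B3LYP-D3(BJ)/def2-SVP. Every other level below is a single point on those structures. Open questions: how high is the barrier, what is the reaction energy, and what does each level give for the two?

Energies are given in electronic energy at B3LYP-D3(BJ)/def2-SVP in the gas phase, unless something else is named, and a barrier is counted from the reactant at its lowest located minimum. The ylide faces a 9.7 kcal/mol barrier in electronic energy above the reactant at its lowest located minimum at B3LYP-D3(BJ)/def2-SVP in the gas phase. For the whole step, the calculation has a reaction energy in electronic energy between the separate, relaxed molecules of the two sides at B3LYP-D3(BJ)/def2-SVP in the gas phase that comes to -25.5 kcal/mol.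

First single point: what does B3LYP/def2-SVP give? Here the ylide faces a 9.8 kcal/mol barrier in electronic energy above the reactant at its lowest located minimum at B3LYP/def2-SVP//B3LYP-D3(BJ)/def2-SVP in the gas phase. The step as a whole comes with a reaction energy in electronic energy between the separate, relaxed molecules of the two sides at B3LYP/def2-SVP//B3LYP-D3(BJ)/def2-SVP in the gas phase that comes to -33.3 kcal/mol. Going from B3LYP-D3(BJ)/def2-SVP to B3LYP/def2-SVP//B3LYP-D3(BJ)/def2-SVP, in electronic energy in the gas phase, moves the barrier, counted from the reactant at its lowest located minimum, by 0.1 kcal/mol, which counts as about the same.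

Another basis set: what does B3LYP/6-31G(d) give? The saddle point stands at a 10.0 kcal/mol barrier in electronic energy above the reactant at its lowest located minimum at B3LYP/6-31G(d)//B3LYP-D3(BJ)/def2-SVP in the gas phase. The two sides are linked by a reaction energy in electronic energy between the separate, relaxed molecules of the two sides at B3LYP/6-31G(d)//B3LYP-D3(BJ)/def2-SVP in the gas phase that comes to -34.3 kcal/mol. Going from B3LYP-D3(BJ)/def2-SVP to B3LYP/6-31G(d)//B3LYP-D3(BJ)/def2-SVP, in electronic energy in the gas phase, moves the barrier, counted from the reactant at its lowest located minimum, by 0.3 kcal/mol, which counts as about the same.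

Same basis set, now B3LYP-D3(BJ)/6-31G(d). This time the ylide faces a 10.0 kcal/mol barrier in electronic energy above the reactant at its lowest located minimum at B3LYP-D3(BJ)/6-31G(d)//B3LYP-D3(BJ)/def2-SVP in the gas phase. The step comes with a reaction energy in electronic energy between the separate, relaxed molecules of the two sides at B3LYP-D3(BJ)/6-31G(d)//B3LYP-D3(BJ)/def2-SVP in the gas phase that comes to -26.6 kcal/mol. Going from B3LYP-D3(BJ)/def2-SVP to B3LYP-D3(BJ)/6-31G(d)//B3LYP-D3(BJ)/def2-SVP, in electronic energy in the gas phase, moves the barrier, counted from the reactant at its lowest located minimum, by 0.3 kcal/mol, which counts as about the same.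

A third basis set: B3LYP-D3(BJ)/def2-TZVP. The saddle point stands at a 10.3 kcal/mol barrier in electronic energy above the reactant at its lowest located minimum at B3LYP-D3(BJ)/def2-TZVP//B3LYP-D3(BJ)/def2-SVP in the gas phase. The two sides are linked by a reaction energy in electronic energy between the separate, relaxed molecules of the two sides at B3LYP-D3(BJ)/def2-TZVP//B3LYP-D3(BJ)/def2-SVP in the gas phase that comes to -28.4 kcal/mol. Going from B3LYP-D3(BJ)/def2-SVP to B3LYP-D3(BJ)/def2-TZVP//B3LYP-D3(BJ)/def2-SVP, in electronic energy in the gas phase, moves the barrier, counted from the reactant at its lowest located minimum, by 0.6 kcal/mol, which counts as about the same.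

Last, a different functional: what does ωB97M-V/def2-TZVP give on these structures? The calculation assigns the ylide an 18.9 kcal/mol barrier in electronic energy above the reactant at its lowest located minimum at ωB97M-V/def2-TZVP//B3LYP-D3(BJ)/def2-SVP in the gas phase. The step as a whole comes with a reaction energy in electronic energy between the separate, relaxed molecules of the two sides at ωB97M-V/def2-TZVP//B3LYP-D3(BJ)/def2-SVP in the gas phase that comes to -28.2 kcal/mol. Going from B3LYP-D3(BJ)/def2-SVP to ωB97M-V/def2-TZVP//B3LYP-D3(BJ)/def2-SVP, in electronic energy in the gas phase, raises the barrier, counted from the reactant at its lowest located minimum, by 9.2 kcal/mol.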